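How high is the barrier when `N#Cc1ccc([N:1]=[N+:9]=[N-:3])cc1` adds to `[CH2:5]=[CH:4]C(N)=O`, and how far does that number depend on the level of theory?

Start with the bonds. Two have to be made, N1-C5 and N3-C4, and none is broken outright: C5-C4 drops to a single bond, and N1-N9 drops to a single bond as well. Look at where these atoms sit. N1 carries the aromatic ring with its cyano group, N9 is the central nitrogen of the azide, and N3 is its terminal nitrogen. On the other partner, C4 carries the amide group and C5 is the methylene end of the alkene. The whole change reads `N#Cc1ccc([N:1]=[N+:9]=[N-:3])cc1.NC(=O)[CH:4]=[CH2:5]>>N#Cc1ccc([N:1]2[N:9]=[N:3][C@H:4](C(N)=O)[CH2:5]2)cc1`.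

At the saddle point the reacting atoms N1, N9, N3, C4 and C5 form a ring of five atoms, and the amide carbonyl group is s-cis to the reacting C5-C4 double bond. That saddle point and the minima on both sides were optimised at B3LYP-D3(BJ)/def2-SVP. Each of the other levels takes those geometries as they stand and supplies only a new energy.

So three questions are open. How high is the saddle point above the two molecules? What is the reaction energy? How far do these numbers differ from one level to the next?

Let us settle the convention: what follows is electronic energy at B3LYP-D3(BJ)/def2-SVP in the gas phase wherever nothing else is named, with each barrier counted from the separated molecules. The geometry's own level gives a 9.8 kcal/mol barrier in electronic energy above the separated molecules at B3LYP-D3(BJ)/def2-SVP in the gas phase. For the step as a whole, the calculation arrives at a reaction energy of -32.2 kcal/mol in electronic energy between the separate, relaxed molecules of the two sides at B3LYP-D3(BJ)/def2-SVP in the gas phase.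

Now take the other levels, one name after another, and begin with B3LYP/6-31G(d). The saddle point now carries a 15.2 kcal/mol barrier in electronic energy above the separated molecules at B3LYP/6-31G(d)//B3LYP-D3(BJ)/def2-SVP in the gas phase. The two sides of the step are separated by a reaction energy of -27.1 kcal/mol in electronic energy between the separate, relaxed molecules of the two sides at B3LYP/6-31G(d)//B3LYP-D3(BJ)/def2-SVP in the gas phase. In electronic energy in the gas phase, the change from B3LYP-D3(BJ)/def2-SVP to B3LYP/6-31G(d)//B3LYP-D3(BJ)/def2-SVP raises the barrier, counted from the separated molecules, by 5.4 kcal/mol.

The next name comes in two basis sets, taken one at a time. With the first of them, the saddle point has a 14.0 kcal/mol barrier in electronic energy above the separated molecules at ωB97X-D/def2-SVP//B3LYP-D3(BJ)/def2-SVP in the gas phase. The step as a whole comes out with a reaction energy of -38.8 kcal/mol in electronic energy between the separate, relaxed molecules of the two sides at ωB97X-D/def2-SVP//B3LYP-D3(BJ)/def2-SVP in the gas phase. In electronic energy in the gas phase, the change from B3LYP-D3(BJ)/def2-SVP to ωB97X-D/def2-SVP//B3LYP-D3(BJ)/def2-SVP raises the barrier, counted from the separated molecules, by 4.2 kcal/mol.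

Then comes the second basis set, ωB97X-D/6-311+G(d,p). On the same geometries the calculation yields a 15.4 kcal/mol barrier in electronic energy above the separated molecules at ωB97X-D/6-311+G(d,p)//B3LYP-D3(BJ)/def2-SVP in the gas phase. Beside it stands a reaction energy of -34.5 kcal/mol in electronic energy between the separate, relaxed molecules of the two sides at ωB97X-D/6-311+G(d,p)//B3LYP-D3(BJ)/def2-SVP in the gas phase. In electronic energy in the gas phase, the change from B3LYP-D3(BJ)/def2-SVP to ωB97X-D/6-311+G(d,p)//B3LYP-D3(BJ)/def2-SVP raises the barrier, counted from the separated molecules, by 5.5 kcal/mol.

One name remains. Its single point gives a 15.5 kcal/mol barrier in electronic energy above the separated molecules at M06-2X/6-311+G(d,p)//B3LYP-D3(BJ)/def2-SVP in the gas phase. For the step as a whole there is a reaction energy of -34.2 kcal/mol in electronic energy between the separate, relaxed molecules of the two sides at M06-2X/6-311+G(d,p)//B3LYP-D3(BJ)/def2-SVP in the gas phase. In electronic energy in the gas phase, the change from B3LYP-D3(BJ)/def2-SVP to M06-2X/6-311+G(d,p)//B3LYP-D3(BJ)/def2-SVP raises the barrier, counted from the separated molecules, by 5.7 kcal/mol.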